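The bonds to be made and broken stand in the labelled reaction `CC(C)C[C:4]1=[C:3](C)[N:7](C)[C:8](=[O:2])[C:1]1=O>>CC(C)C[C:4](/[C:3](C)=[N:7]/C)=[C:1]=O.[C-:8]#[O+:2]`. The step drawn here, read from left to right, is a loss of carbon monoxide from a pyrrole-2,3-dione to an imidoylketene.

The reactant `C[C:3]1=[C:4](CC(C)C)[C:1](=O)[C:8](=[O:2])[N:7]1C` is a five-membered ring of C1, C4, C3, N7 and C8. C8 is a carbonyl carbon: it carries a double bond to O2 and single bonds to the ring nitrogen N7 and to C1. C1 is another carbonyl carbon, with an unlabelled oxygen, and it stands between C8 and C4 in the ring. C4 and C3 share the carbon-carbon double bond of the ring. C4 bears an isobutyl group, C3 bears a methyl group, and N7 bears a methyl group as well.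

Two bonds break, N7-C8 and C8-C1, and they share the atom C8. With both of them gone, C8 and O2 make up the carbon monoxide `[C-:8]#[O+:2]`, and C8-O2 rises to a triple bond. The ring is then open, and N7, C3, C4 and C1 remain as a chain. No two atoms that are unbonded in the reactant become bonded in this reaction, and every other change is one of bond order along that chain. In the open-chain product `C/[N:7]=[C:3](\C)[C:4](=[C:1]=O)CC(C)C`, N7-C3 rises to a double bond, C4-C3 drops to a single bond and C1-C4 rises to a double bond. C4 thus carries its isobutyl group and the new double bond to C1, and C1 carries its oxygen as well, in a cumulated chain of two double bonds. C3 and N7 each keep their methyl group on the new carbon-nitrogen double bond.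

B3LYP-D3(BJ)/def2-SVP, gas phase, for energies, geometries and harmonic frequencies alike; in this class one molecule passes through the saddle point, and both barriers count from the reactant at its lowest located minimum. Zero-point energy is what a molecule's vibrations keep at absolute zero; a barrier takes in its change from starting point to saddle point. 51.6 kcal/mol in electronic energy, 48.1 kcal/mol with zero-point energy: a correction of -3.5 kcal/mol. In the 176 reactions counted for this class the median correction is -3.5 kcal/mol, four in five from -3.7 kcal/mol to -3.2 kcal/mol. A margin of 0.3 kcal/mol around the electronic barrier less 3.5 kcal/mol took in at least four in five of these reactions: keep it for a further reaction. 51.6 kcal/mol less 3.5 kcal/mol leaves 48.1 kcal/mol; computed: 48.1 kcal/mol; the gap, 0.0 kcal/mol, lies inside the margin.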